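Which bonds change in the step `C[S@:3](=[O:6])[C:9](C)(C)[CH2:7]Cc1ccco1>>C[S:3][OH:6].C[C:9](C)=[CH:7]Cc1ccco1`, and what stands at its reacting atoms? As drawn, from left to right, this step is a sulfoxide syn elimination. In the reactant `C[S@:3](=[O:6])[C:9](C)(C)[CH2:7]Cc1ccco1`, S3 is a drawn stereocentre bearing a methyl group, the doubly bound oxygen O6 and C9. C9 bears two methyl groups and is bonded to C7 as well as to S3. C7 is a methylene carbon: it carries H7, a second hydrogen, and a further methylene group that joins it to the furan ring. H7 on C7 and O6 on S3 are the atoms that meet: the H7-O6 bond forms, and H7-C7 breaks as H7 passes from C7 to O6. The C9-S3 bond breaks in the same step, which splits the molecule into two products. One is `C[S:3][OH:6]`, in which O6 on S3 now bears H7 and the sulfur-oxygen bond is drawn single, against double in the reactant. The other is the alkene `C[C:9](C)=[CH:7]Cc1ccco1`, in which C7-C9 rises to a double bond, with two methyl groups on C9. The structures are the gas-phase ones throughout, and a solvent model is laid on them in single-point calculations; the zero of every barrier is the reactant at its lowest located minimum; all barriers rest on electronic energies from B3LYP-D3(BJ)/def2-SVP. This step's barrier stands at 24.8 kcal/mol in a conductor-like polarizable continuum model of acetonitrile and at 23.6 kcal/mol in the SMD (solvation model based on density) continuum model of acetonitrile; the shift with the change of model is -1.2 kcal/mol. Across the 117 steps counted in this class, this change of model moves the barrier by -0.7 kcal/mol in the median; -1.0 kcal/mol to -0.4 kcal/mol covers eight of ten steps; this step is one of the counted; it lies below that span. Where a further step of this class comes in, take 0.7 kcal/mol off the value in the conductor-like model of acetonitrile, and the result estimates that step's barrier in the SMD model of acetonitrile; that estimate has a margin of 0.3 kcal/mol (so far does the span reach from its median); that margin is on the change of model alone. Taking this step as the case, 24.8 kcal/mol less 0.7 kcal/mol is 24.1 kcal/mol; computed in the SMD model of acetonitrile, the barrier is 23.6 kcal/mol, so that 0.5 kcal/mol lies between the two, outside the margin; without the 0.7 kcal/mol of the rule the gap is 1.2 kcal/mol. On the same geometries the more reliable ωB97M-V/def2-TZVP puts this step's gas-phase barrier 11.0 kcal/mol higher than B3LYP-D3(BJ)/def2-SVP does.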